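The drawing comes first: `c1(ccc(cc1-c1c2nnc(C(N[C@H]3C[C@H]([CH2:3]3)C)=O)c(N)c2ccc1)OC)OC.c1cc2c(C(=O)[N:4](C2=O)[O:8])cc1>>c12c(c(nnc2c(-c2cc(OC)ccc2OC)ccc1)C(=O)N[C@H]1C[C@@H](C)[CH:3]1)N.[OH:8][N:4]1C(c2c(C1=O)cccc2)=O`. The substrate holds a four-membered carbon ring that bears a methyl group and the amide nitrogen. C3 is a methylene carbon of that ring, and it carries H3. The ring neighbours of C3 are the carbon bearing the amide nitrogen and the carbon bearing the methyl group. The amide carbonyl stands on a fused ring system that also carries an amino group and a dimethoxyphenyl ring. The phthalimide oxyl has a five-membered imide ring. N4 sits in that ring between the two carbonyl groups, and O8 is bonded to N4.

What has to change? C3-H3 breaks and H3-O8 forms. The reaction is a hydrogen atom transfer to the phthalimide N-oxyl radical.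

That drawing leaves several things open. How far is H3 from C3 in the transition state, and how far from O8? What happens to the N4-O8 bond, which is drawn as a single bond on both sides of the arrow? How much energy does the step demand, and where do the products lie?

Geometry can be examined ahead of any energy. In the reactant the calculation shows C3-H3 measuring 1.09 Å at the path's reactant end. The saddle point shows lengths of 1.18 Å for H3-O8 and 1.35 Å for C3-H3. The products have H3-O8 of length 0.98 Å at the end of the path.

Does the drawn single bond between N4 and O8 keep one length across these three structures? The optimised geometries have N4-O8 at 1.25 Å at the path's reactant end, N4-O8 measuring 1.33 Å at the transition state and N4-O8 measuring 1.37 Å at the product end of the path.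

A sceptic now needs to know what the energies are before trusting them. For all that comes next, the measure is gas-phase electronic energy, from the complex of both partners. The coordinates and energies were computed with OrbMol v2 (a neural network potential). The potential was trained to match ωB97M-V/def2-TZVPD. Each electronic energy holds a correction from a small network trained on similar steps at the potential's target DFT level.

How high, then, is the barrier? The computation gives a 27.5 kcal/mol barrier. A single conformer and arrangement of the partners was followed, and a lower one is not ruled out.

And where do the products lie? The step carries a reaction energy of 20.4 kcal/mol, between the path's two minima, the products lying together as one complex. Electronic energies hold no zero-point energy, while a hydrogen moves in this step.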